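`O=C(C(F)(F)F)[C@H:9]1[CH:3]=[CH:5][CH2:4][S:7]1(=O)=O>>O=C(C(F)(F)F)/[CH:9]=[CH:3]/[CH:5]=[CH2:4].O=[S:7]=O`

`CC(C)(C)[C@@H:9]1[CH:3]=[CH:5][CH2:4][S:7]1(=O)=O>>CC(C)(C)/[CH:9]=[CH:3]/[CH:5]=[CH2:4].O=[S:7]=O`

Read from left to right, both reactions drawn here are of one class: each is a cheletropic loss of sulfur dioxide from a 3-sulfolene to a diene.

The single change between the two structures is the group on C9: a trifluoroacetyl group in the trifluoroacetyl member, a tert-butyl group in the tert-butyl member. Each reactant is a five-membered ring of S7, C9, C3, C5 and C4. In this ring, S7 carries two oxygens, C3 and C5 share the double bond, C4 is a methylene carbon, and C9 bears one hydrogen and the varied group. The trifluoroacetyl group is attached through its carbonyl carbon, which also bears a trifluoromethyl group; the tert-butyl group is attached through a quaternary carbon bearing three methyl groups. Either group sits directly on C9, an atom that is bonded to S7 in the reactant and is one of the two carbons released from sulfur. In both reactions two bonds break, C9-S7 and C4-S7, so S7 leaves the ring with its two oxygens. C9-C3 rises to a double bond, C5-C4 rises to a double bond, and C3-C5 drops to a single bond. The products are sulfur dioxide and an open-chain diene running from C9 to C4, with the varied group still on C9 and drawn trans to C5 across C9-C3.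

Both kinds of energy rest on the geometries computed at B3LYP-D3(BJ)/def2-SVP, and the harmonic frequencies are computed there too; for either member a barrier is the height above the reactant at its lowest located minimum; two barriers that lie 1.0 kcal/mol or less apart count as too close to call; the barriers are given at B3LYP-D3(BJ)/def2-SVP, in the gas phase, all of them; the free energies are for 298.15 K, each molecule taken as an ideal gas at 1 atm.

The trifluoroacetyl member comes to a barrier of 15.3 kcal/mol in electronic energy, the tert-butyl member to one of 18.3 kcal/mol: the trifluoroacetyl member has the lower barrier, by 3.0 kcal/mol.

The trifluoroacetyl member's barrier stands at 13.1 kcal/mol and the tert-butyl member's at 14.9 kcal/mol in free energy, a gap of 1.8 kcal/mol with the trifluoroacetyl member as the lower.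

Going from electronic energy to free energy, the barrier of the trifluoroacetyl member moves by -2.2 kcal/mol, that of the tert-butyl member by -3.4 kcal/mol; with its sign, as the tert-butyl member's barrier less the trifluoroacetyl member's, the gap reads +3.0 kcal/mol and then +1.8 kcal/mol: a move of 1.2 kcal/mol.

Across 397 counted pairs of 293 reactions in this class, 2.5 kcal/mol is the median size of a barrier's move and 0.4 kcal/mol that of a gap's; eight of ten gaps move by 1.2 kcal/mol or less; counted over the 225 pairs whose gap is called in electronic energy: the same order in free energy in 179, the other order in none, too close to call in 46; this pair is among those counted.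

When a further pair of the class is taken up, the gap in free energy is estimated as the gap in electronic energy, plus or minus 1.2 kcal/mol in eight cases of ten; a barrier by itself moves by 2.5 kcal/mol in the median, at least twice as far as a gap (0.4 kcal/mol); how true the harmonic treatment is lies outside these numbers.

The gap of this pair moves by 1.2 kcal/mol, which lies within the 1.2 kcal/mol that covers eight cases of ten; the trifluoroacetyl member has the lower barrier in electronic energy and in free energy alike: the order holds.

How often such an estimate holds was counted on some computed cases of the class; for further cases it may hold less often.

On the same geometries the more reliable ωB97M-V/def2-TZVP gives electronic barriers of 29.1 kcal/mol for the trifluoroacetyl member and 31.0 kcal/mol for the tert-butyl member. In free energy, by the same corrections as above, they become 26.9 kcal/mol for the trifluoroacetyl member and 27.6 kcal/mol for the tert-butyl member, so there the two barriers are too close to rank.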